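`C/[N:3]=[C:6](\N)[CH:9](N)[C:1]#N`

N3-C1 forms and C9-C1 breaks: that is the whole job in this step. The cyano carbon C1 leaves the carbon C9 that carries it and ends up on the imine nitrogen N3. The starting material is `C/[N:3]=[C:6](\N)[CH:9](N)[C:1]#N`, where N3 bears a methyl group and is doubly bonded to C6, and C6 is joined to C9, the carbon holding an amino group and the cyano group. The result is `C[N:3]([C:1]#N)/[C:6](N)=[CH:9]\N`. As the two structures are drawn, C6-N3 drops to a single bond and C9-C6 rises to a double bond, so the double bond moves over by one position while the cyano group travels the other way.

N3, C6, C9 and C1 are the atoms that take part, and at the saddle point they form a ring of four atoms. For somebody who wants to plan around this shift of a cyano group, the questions are practical ones. How high is the barrier? What does the product cost against the starting material? And how does the answer depend on the level at which the energy is taken?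

A word on bookkeeping is needed here: barriers are counted from the minimum at the reactant end of the path; unless something else is named they are given in electronic energy, in the gas phase, at B3LYP-D3(BJ)/def2-SVP. The saddle point and the minima on both sides were optimised at that level, and every other level is an energy evaluation on those structures.

For the shift of C1 from C9 to N3 the calculation finds a 62.4 kcal/mol barrier in electronic energy above the minimum at the reactant end of the path at B3LYP-D3(BJ)/def2-SVP in the gas phase. The product side comes with a 10.9 kcal/mol reaction energy in electronic energy between the minima at the two ends of the path at B3LYP-D3(BJ)/def2-SVP in the gas phase.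

What does the dispersion term contribute? Leaving it out gives a 62.4 kcal/mol barrier in electronic energy above the minimum at the reactant end of the path at B3LYP/def2-SVP//B3LYP-D3(BJ)/def2-SVP in the gas phase. Stated as a shift, at B3LYP-D3(BJ)/def2-SVP, in electronic energy, the D3(BJ) dispersion term moves the barrier, counted from the minimum at the reactant end of the path, by 0.0 kcal/mol, which counts as about the same. The reaction energy there is an 11.2 kcal/mol reaction energy in electronic energy between the minima at the two ends of the path at B3LYP/def2-SVP//B3LYP-D3(BJ)/def2-SVP in the gas phase.

Next comes the second functional name on the list, taken with its own basis set. This level returns a 67.0 kcal/mol barrier in electronic energy above the minimum at the reactant end of the path at M06-2X/def2-TZVP//B3LYP-D3(BJ)/def2-SVP in the gas phase. Against the starting level, going from B3LYP-D3(BJ)/def2-SVP to M06-2X/def2-TZVP//B3LYP-D3(BJ)/def2-SVP, in electronic energy in the gas phase, raises the barrier, counted from the minimum at the reactant end of the path, by 4.6 kcal/mol. For the product it has a 13.2 kcal/mol reaction energy in electronic energy between the minima at the two ends of the path at M06-2X/def2-TZVP//B3LYP-D3(BJ)/def2-SVP in the gas phase.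

The remaining level is treated in the same way. Its answer for the product is a 15.1 kcal/mol reaction energy in electronic energy between the minima at the two ends of the path at ωB97M-V/def2-TZVP//B3LYP-D3(BJ)/def2-SVP in the gas phase. For the saddle point it yields a 66.9 kcal/mol barrier in electronic energy above the minimum at the reactant end of the path at ωB97M-V/def2-TZVP//B3LYP-D3(BJ)/def2-SVP in the gas phase. Set beside the level of the geometries, going from B3LYP-D3(BJ)/def2-SVP to ωB97M-V/def2-TZVP//B3LYP-D3(BJ)/def2-SVP, in electronic energy in the gas phase, raises the barrier, counted from the minimum at the reactant end of the path, by 4.5 kcal/mol.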